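The ring of `COC[C:2]1=[CH:6][CH:1]=[CH:9][C@:8]1(C)[C:7](=O)OC` has five carbon atoms. C8 is the ring carbon with no hydrogen and no ring double bond, and it carries a methyl group and the ester group, whose carbon is C7. Right beside it, C2 carries the methoxymethyl group. The step as drawn is `COC[C:2]1=[CH:6][CH:1]=[CH:9][C@:8]1(C)[C:7](=O)OC>>COC[C@@:2]1([C:7](=O)OC)[CH:6]=[CH:1][CH:9]=[C:8]1C`.

As drawn, from left to right, this step is a [1,5]-sigmatropic shift of an acyl group around a cyclopentadiene ring.

Read off the drawing, C7-C8 breaks and C7-C2 forms, so the ester group ends up on C2 beside the methoxymethyl group, and the methyl group stays on C8. In the ring, C8-C9 rises to a double bond, C6-C1 rises to a double bond, C2-C6 drops to a single bond and C1-C9 drops to a single bond.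

How high is the saddle point of this shift? And when a chemist quotes the barrier, which kind of energy is meant, and counted from where?

What follows is electronic energy at ωB97M-V/def2-TZVP on geometries from B3LYP-D3(BJ)/def2-SVP in the gas phase wherever nothing else is named, with each barrier counted from the reactant at its lowest located minimum. For the trip of the ester group, the calculation has a 31.2 kcal/mol barrier in electronic energy above the reactant at its lowest located minimum at ωB97M-V/def2-TZVP//B3LYP-D3(BJ)/def2-SVP in the gas phase.

What happens to that number once the vibrations enter? With the zero-point term, the step has a 29.6 kcal/mol barrier in electronic energy with zero-point energy above the reactant at its lowest located minimum at ωB97M-V/def2-TZVP//B3LYP-D3(BJ)/def2-SVP in the gas phase. Going from electronic energy to electronic energy with zero-point energy at B3LYP-D3(BJ)/def2-SVP in the gas phase lowers the barrier, counted from the reactant at its lowest located minimum, by 1.6 kcal/mol.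

What does enthalpy make of it? Here the step shows a 29.6 kcal/mol barrier in enthalpy above the reactant at its lowest located minimum at ωB97M-V/def2-TZVP//B3LYP-D3(BJ)/def2-SVP in the gas phase.

Free energy is the quantity a synthetic chemist usually asks for. The step comes out with a 29.5 kcal/mol barrier in free energy (harmonic, 1 atm) above the reactant at its lowest located minimum at ωB97M-V/def2-TZVP//B3LYP-D3(BJ)/def2-SVP in the gas phase. Going from electronic energy to free energy (harmonic, 1 atm) at B3LYP-D3(BJ)/def2-SVP in the gas phase lowers the barrier, counted from the reactant at its lowest located minimum, by 1.7 kcal/mol.

Low modes can be handled in another way, and that version gives a 29.5 kcal/mol barrier in free energy (low modes after Grimme, 1 atm) above the reactant at its lowest located minimum at ωB97M-V/def2-TZVP//B3LYP-D3(BJ)/def2-SVP in the gas phase.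

A standard state is the fixed concentration at which a dissolved molecule is counted when its free energy is quoted. Changing it gives a 29.5 kcal/mol barrier in free energy (harmonic, 1 M) above the reactant at its lowest located minimum at ωB97M-V/def2-TZVP//B3LYP-D3(BJ)/def2-SVP in the gas phase. With both changes in place, the step has a 29.5 kcal/mol barrier in free energy (low modes after Grimme, 1 M) above the reactant at its lowest located minimum at ωB97M-V/def2-TZVP//B3LYP-D3(BJ)/def2-SVP in the gas phase.

From where else can the count start? The path has its own minimum at the reactant end, and that zero gives a 30.5 kcal/mol barrier in electronic energy above the minimum at the reactant end of the path at ωB97M-V/def2-TZVP//B3LYP-D3(BJ)/def2-SVP in the gas phase.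

What remains is the end of the path, `COC[C@@]1(C(=O)OC)C=CC=C1C`.

The shift has a 0.6 kcal/mol reaction energy in electronic energy between the minima at the two ends of the path at ωB97M-V/def2-TZVP//B3LYP-D3(BJ)/def2-SVP in the gas phase.

The calculation also has a 0.3 kcal/mol reaction energy in electronic energy between the minima at the two ends of the path at B3LYP-D3(BJ)/def2-SVP in the gas phase.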